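Which bonds change in the step `C1CC1[N+:3](=[CH2:9])[O-:4].C[C:5](C)=[S:6]>>C[C:5]1(C)[O:4][N:3](C2CC2)[CH2:9][S:6]1`, and what margin does its class call for on a further step?

Two bonds have to be made, C9-S6 and O4-C5. To be broken is one bond of each double bond: C9-N3 drops to a single bond and S6-C5 drops to a single bond. As drawn, from left to right, this step is a 1,3-dipolar cycloaddition of a nitrone to a thiocarbonyl group.

The first reactant, `[CH2:9]=[N+:3]([O-:4])C1CC1`, is a nitrone. Its nitrogen N3 bears a formal positive charge and carries a cyclopropyl group, a double bond to the methylene carbon C9, and a single bond to O4, which bears a formal negative charge. The second reactant, `C[C:5](C)=[S:6]`, is a thioketone: its carbon C5 bears two methyl groups and a double bond to the sulfur S6. The only product, `C[C:5]1(C)[O:4][N:3](C2CC2)[CH2:9][S:6]1`, has one new ring of five atoms, in the sequence C5, O4, N3, C9, S6, and it carries no formal charges. In this ring C9 is a methylene carbon between N3 and S6, and C5 bears the two methyl groups between O4 and S6. The cyclopropyl group stands on the ring nitrogen N3.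

Only the level of the energy changes: the geometries are those of B3LYP-D3(BJ)/def2-SVP; the energies are electronic, in the gas phase; by reaction energy is meant the difference between the separate, relaxed molecules of the two sides. At B3LYP-D3(BJ)/def2-SVP this step's reaction energy is -28.0 kcal/mol; at B3LYP-D3(BJ)/def2-TZVP it is -22.9 kcal/mol; the shift is +5.1 kcal/mol. Over 40 counted steps of this class, shifts run from +4.3 kcal/mol to +7.0 kcal/mol in eight cases of ten, with a median of +5.3 kcal/mol; among those counted, this step lies inside that span. On a further step of the class, its reaction energy at B3LYP-D3(BJ)/def2-SVP plus 5.3 kcal/mol stands for the one at B3LYP-D3(BJ)/def2-TZVP, with a margin of 1.7 kcal/mol, that span's farthest reach from its median; such a margin covers the move from one level to the other and says nothing of the error left at the second. Applied to this step, the rule turns -28.0 kcal/mol into -22.7 kcal/mol (plus 5.3 kcal/mol), where B3LYP-D3(BJ)/def2-TZVP gives -22.9 kcal/mol, a gap of 0.2 kcal/mol, inside the margin.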